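The bonds to be made and broken stand between the named atoms of this drawing: `C[Se@:7](=[O:4])[C@:2]1(c2cccnc2)CC[CH2:9]1>>C[Se:7][OH:4].c1cncc([C:2]2=[CH:9]CC2)c1`. As drawn, from left to right, this step is a selenoxide syn elimination. H9-O4 forms, while H9-C9 and C2-Se7 break. C9-C2 rises to a double bond, and Se7-O4 drops to a single bond. In the starting molecule, Se7 carries a methyl group, a double bond to O4 and a single bond to C2. C2 belongs to a four-membered carbon ring and also bears a pyridine ring, attached through the carbon that has one carbon between it and the ring nitrogen. C9 is a ring neighbour of C2 and carries H9 and one further hydrogen. Two molecules stand on the product side. In one, Se7 bears a methyl group and O4, and O4 bears the former H9. The other is a cyclobutene with its double bond between C2 and C9, the pyridine ring on C2 and one hydrogen on C9. At the saddle point, the reacting atoms H9, O4, Se7, C2 and C9 form a ring of five atoms. The barriers told here are electronic energies, all at B3LYP-D3(BJ)/def2-SVP; as its zero a barrier has the reactant at its lowest located minimum; the structures are the gas-phase ones throughout, and a solvent model is laid on them in single-point calculations. In the gas phase this step's barrier is 17.2 kcal/mol; in a conductor-like polarizable continuum model of toluene it is 18.5 kcal/mol; the shift with the change of medium is +1.3 kcal/mol. Looking at all 134 counted steps of this class, the median of the shifts is +1.1 kcal/mol, and +0.4 kcal/mol to +1.5 kcal/mol is the span of eight in ten; this step belongs to those counted and lies within that span. Should a further step of the class come up, the barrier in the conductor-like model of toluene is estimated as the one in the gas phase plus 1.1 kcal/mol; the margin that goes with the estimate is 0.7 kcal/mol, the farthest that the span runs from its median; the margin is on the shift alone, not on how true the continuum model is; with 0.7 kcal/mol of margin on 1.1 kcal/mol, eight cases of ten share the sign of the shift, while its size runs from +0.4 kcal/mol to +1.5 kcal/mol. With this step's own numbers the rule reads 17.2 kcal/mol plus 1.1 kcal/mol, or 18.3 kcal/mol, while the conductor-like model of toluene gives 18.5 kcal/mol, and that leaves 0.2 kcal/mol, inside the margin; with nothing added the gap would be 1.3 kcal/mol. This step's gas-phase barrier is better taken from ωB97M-V/def2-TZVP, which on the same geometries gives 27.0 kcal/mol.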